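Notes to self on `CC(C)(N)[C:6](=[O:5])[CH:7](O)[OH:3]>>CC(C)(N)[CH:6]([OH:5])[C:7](O)=[O:3]`. Start with what sits where. C6 is a ketone carbon, double-bonded to O5, and it carries the quaternary carbon with two methyl groups and the amino group. Its other neighbour is C7, which bears two hydroxyl groups and the hydrogen H7; one of those hydroxyl oxygens is O3, with H3 on it. The reactant is `CC(C)(N)C(=O)C(O)O`, the product `CC(C)(N)C(O)C(=O)O`.

Comparing the two drawings: H7 leaves C7 and ends up on C6, meaning C7-H7 breaks and C6-H7 forms. H3 leaves O3 and ends up on O5, meaning O3-H3 breaks and O5-H3 forms. C7-O3 rises to a double bond, which turns C7 into the carbon of a carboxylic acid group. C6-O5 drops to a single bond, which leaves a hydroxyl group on C6. Two hydrogens change places across neighbouring carbons, and at the saddle point the reacting atoms form a ring of six atoms.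

Open questions for later. How high is the saddle point above the starting minimum? What does the step give back once it is over? By how much does each number differ when another level is put on the same set of optimised structures, saddle point and both minima?

Convention for every energy below: barriers are counted from the minimum at the reactant end of the path; unless something else is named they are given in electronic energy, in the gas phase, at B3LYP-D3(BJ)/def2-SVP.

With the geometry's own level, the step has a barrier in electronic energy above the minimum at the reactant end of the path at B3LYP-D3(BJ)/def2-SVP in the gas phase that comes to 38.9 kcal/mol. For the two ends, I note a reaction energy of -19.2 kcal/mol in electronic energy between the minima at the two ends of the path at B3LYP-D3(BJ)/def2-SVP in the gas phase.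

Next level, a single point on those structures, comes out with a barrier in electronic energy above the minimum at the reactant end of the path at B3LYP/def2-SVP//B3LYP-D3(BJ)/def2-SVP in the gas phase that comes to 39.0 kcal/mol. As for the shift, set against B3LYP-D3(BJ)/def2-SVP, B3LYP/def2-SVP//B3LYP-D3(BJ)/def2-SVP moves the barrier, counted from the minimum at the reactant end of the path, by 0.1 kcal/mol, which counts as about the same, both in electronic energy in the gas phase. Between the ends, this one has a reaction energy of -18.8 kcal/mol in electronic energy between the minima at the two ends of the path at B3LYP/def2-SVP//B3LYP-D3(BJ)/def2-SVP in the gas phase.

Third level, again single points, yields a barrier in electronic energy above the minimum at the reactant end of the path at ωB97M-V/def2-TZVP//B3LYP-D3(BJ)/def2-SVP in the gas phase that comes to 41.7 kcal/mol. Its value for the ends is a reaction energy of -17.9 kcal/mol in electronic energy between the minima at the two ends of the path at ωB97M-V/def2-TZVP//B3LYP-D3(BJ)/def2-SVP in the gas phase. For the barrier's shift, set against B3LYP-D3(BJ)/def2-SVP, ωB97M-V/def2-TZVP//B3LYP-D3(BJ)/def2-SVP raises the barrier, counted from the minimum at the reactant end of the path, by 2.8 kcal/mol, both in electronic energy in the gas phase.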